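`CC(=O)/[CH:7]=[N+:9](\C)[CH2-:1].C/[CH:8]=[CH:4]\C(F)(F)F`

One group separates the two reactions: the alkene carbon C4 carries a trifluoromethyl group in one member and a cyanomethyl group in the other. The trifluoromethyl group places three fluorine atoms on the carbon bonded to C4, while the cyanomethyl group sets a methylene carbon between C4 and the cyano group. The trifluoromethyl member is drawn as `CC(=O)/[CH:7]=[N+:9](\C)[CH2-:1].C/[CH:8]=[CH:4]\C(F)(F)F>>CC(=O)[C@@H:7]1[N:9](C)[CH2:1][C@@H:4](C(F)(F)F)[C@H:8]1C`. In the cyanomethyl member, the dipole `[CH2-:1]/[N+:9](C)=[CH:7]/[C:5](C)=O` meets the alkene `C/[CH:8]=[CH:4]\CC#N`. Two bonds form, C7-C8 and C1-C4, and C8-C4 and C7-N9 each drop to a single bond. The changed group therefore stands directly on an atom that gains a bond, and C8 is the neighbouring alkene carbon. Each product, `CC(=O)[C@H]1[C@H](C)[C@H](C(F)(F)F)CN1C` and `CC(=O)[C@H]1[C@H](C)[C@H](CC#N)CN1C`, holds a five-membered ring.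

How high is the barrier with each group? What happens at the carbon that carries the change, and how far have the new bonds come at the transition state? Throughout, energies are given in electronic energy at ωB97M-V/def2-TZVP//B3LYP-D3(BJ)/def2-SVP in the gas phase and a barrier is counted from the separated molecules, unless something else is named. In the calculation, from the trifluoromethyl member to the cyanomethyl member the barrier in electronic energy above the separated molecules at ωB97M-V/def2-TZVP//B3LYP-D3(BJ)/def2-SVP in the gas phase goes up by 2.9 kcal/mol, from 0.7 kcal/mol to 3.6 kcal/mol.

The trifluoromethyl member passes through an exo transition state with the acetyl carbonyl group s-cis to the C7-N9 double bond, and the cyanomethyl member through an exo one with that group also s-cis. For the structures at these points, the charges are IAO charges and the bond orders are of Wiberg's kind, in the IAO basis, at B3LYP-D3(BJ)/def2-SVP. The bond to ask about is C1-C4, which closes on the substituted carbon, and then its partner C7-C8. For the position on the path, the transition state is early in both members. Within one member, the computed structure gives a direct answer: at the transition state of the trifluoromethyl member, C1-C4 and C7-C8 are about equally far along. Across the pair, the two members are about the same in the mean share of their change in bond order that the two forming bonds have made, the charge on C7, the charge on C1, the charge on C8 and the synchronicity, all at the transition state.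

The carbon bearing the changed group remains to be examined. At C4, the charge on C4 at the transition state of the cyanomethyl member, -0.18 e, is more positive than that at the transition state of the trifluoromethyl member, -0.25 e.

Where does the step end once the ring has closed? On the product side, the reaction energy in electronic energy between the separate, relaxed molecules of the two sides at ωB97M-V/def2-TZVP//B3LYP-D3(BJ)/def2-SVP in the gas phase for the trifluoromethyl member, -63.0 kcal/mol, is lower than that for the cyanomethyl member, -60.9 kcal/mol. Finally, in the calculation, the barrier in electronic energy above the separated molecules at B3LYP-D3(BJ)/def2-SVP in the gas phase for the trifluoromethyl member, -3.7 kcal/mol, is lower than that for the cyanomethyl member, -0.4 kcal/mol.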